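`c1c[n:1][cH:5]cn1`

Two bonds change in this step: C5-H5 breaks and N1-H5 forms. The reactant `c1c[n:1][cH:5]cn1` is a six-membered ring holding two nitrogen atoms opposite each other and four carbon atoms, each carbon bearing one hydrogen. N1 and C5 are direct neighbours in that ring, so H5 moves from one ring atom to the adjacent one. The whole change is written `c1c[n:1][cH:5]cn1>>C1=C[NH:1][C+:5]=C[N-]1`. In the product `C1=C[NH:1][C+:5]=C[N-]1` the hydrogen stands on N1, C5 keeps only its two ring neighbours and is drawn with a positive formal charge, and the nitrogen across the ring is drawn with a negative formal charge. The product as a whole is neutral, as is the reactant, and no atom leaves or enters the molecule.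

At the saddle point the reacting atoms N1, H5 and C5 form a ring of three atoms, with the migrating hydrogen held between the carbon it leaves and the nitrogen it joins. The saddle point and the minima on both sides of it were optimised at B3LYP-D3(BJ)/def2-SVP in the gas phase, and every other level enters as a single point on those geometries.

Three questions are open. How high does the saddle point of this hydrogen shift lie above the reactant minimum? How does the charge-separated product compare in energy with the reactant? And how much does the barrier move when the level is changed while the geometries stay as they are?

A convention comes ahead of the energies: unless something else is named, an energy here is an electronic energy at B3LYP-D3(BJ)/def2-SVP in the gas phase, and a barrier is counted from the minimum at the reactant end of the path. For the climb the calculation gives an 89.8 kcal/mol barrier in electronic energy above the minimum at the reactant end of the path at B3LYP-D3(BJ)/def2-SVP in the gas phase. For the step from reactant to product it gives a reaction energy of 46.1 kcal/mol in electronic energy between the minima at the two ends of the path at B3LYP-D3(BJ)/def2-SVP in the gas phase.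

The nearest variant keeps functional and basis set and leaves out the dispersion term. There the calculation gives an 89.6 kcal/mol barrier in electronic energy above the minimum at the reactant end of the path at B3LYP/def2-SVP//B3LYP-D3(BJ)/def2-SVP in the gas phase, along with a reaction energy of 46.0 kcal/mol in electronic energy between the minima at the two ends of the path at B3LYP/def2-SVP//B3LYP-D3(BJ)/def2-SVP in the gas phase. As for the term itself, at B3LYP-D3(BJ)/def2-SVP, in electronic energy, the D3(BJ) dispersion term moves the barrier, counted from the minimum at the reactant end of the path, by 0.2 kcal/mol, which counts as about the same.

Next comes a second functional, paired with another basis set. The calculation gives a 90.1 kcal/mol barrier in electronic energy above the minimum at the reactant end of the path at M06-2X/def2-TZVP//B3LYP-D3(BJ)/def2-SVP in the gas phase, and for the product a reaction energy of 45.3 kcal/mol in electronic energy between the minima at the two ends of the path at M06-2X/def2-TZVP//B3LYP-D3(BJ)/def2-SVP in the gas phase. Set against the level of the geometries, going from B3LYP-D3(BJ)/def2-SVP to M06-2X/def2-TZVP//B3LYP-D3(BJ)/def2-SVP, in electronic energy in the gas phase, moves the barrier, counted from the minimum at the reactant end of the path, by 0.2 kcal/mol, which counts as about the same.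

The third functional is taken with that same basis set. The calculation gives a 90.0 kcal/mol barrier in electronic energy above the minimum at the reactant end of the path at ωB97M-V/def2-TZVP//B3LYP-D3(BJ)/def2-SVP in the gas phase, and for the product a reaction energy of 44.5 kcal/mol in electronic energy between the minima at the two ends of the path at ωB97M-V/def2-TZVP//B3LYP-D3(BJ)/def2-SVP in the gas phase. Here too the comparison is with the level of the geometries: going from B3LYP-D3(BJ)/def2-SVP to ωB97M-V/def2-TZVP//B3LYP-D3(BJ)/def2-SVP, in electronic energy in the gas phase, moves the barrier, counted from the minimum at the reactant end of the path, by 0.2 kcal/mol, which counts as about the same.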